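On seeing `[H]/N=[C:7](\[C:4]#C)[NH:8][C:5](C)=O>>C#[C:4][C:5](C)=O.N=[C:7]=[NH:8]`, the forecaster thought of an acyl migration with fragmentation. Reading the drawing for myself: in the reactant N8 carries the acetyl carbon C5 and is joined to C7. C7 also holds the imine nitrogen and the alkynyl carbon C4. On the product side C4 is bonded to C5 in `C#[C:4][C:5](C)=O`, and C7 and N8 sit in the cumulated fragment `N=[C:7]=[NH:8]`. So C5-C4 forms, C7-C4 breaks, N8-C5 breaks, and N8-C7 rises to a double bond. That makes one bond formed and two broken, and the reacting atoms C7, C4, C5 and N8 make up a ring of four atoms at the transition state.

The forecaster pictured a four-center shift of the acyl group across the carbon-nitrogen framework. It reasoned that such an array would be geometrically and orbitally awkward. The forecaster judged that this awkwardness would govern the barrier, even with a bond bookkeeping that was not unfavourable. The forecaster reasoned that conjugation around C7 would be lost. It expected the amide link at N8 to be given up as well. The carbonyl on C5 should take up electron density during the departure of N8. The imine nitrogen on C7 should supply a push against C7-C4. The alkyne on C4 would have to bend.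

For the look of the saddle point, the forecaster argued that bond making and bond breaking would have to be fairly synchronous within the small ring. It expected the forming C5-C4 bond to be still long there. It expected N8-C5 to be already stretched beyond its amide length. From the same synchrony the forecaster concluded that the transition state would be central.

Now the calculation. The saddle point carries a single imaginary frequency of 677i cm-1, and the path has a single stage. The bond being made ends at a C5-C4 distance of 1.47 Å at the product end of the path. Back at the saddle point there is a C5-C4 distance of 1.73 Å at the transition state. The forecast of 2.05 Å for C5-C4 is 0.32 Å longer than the calculated value.

At the nitrogen end of the shift, the reactant has an N8-C5 distance of 1.39 Å at the reactant end of the path and the saddle point has an N8-C5 distance of 1.69 Å at the transition state. On that bond, the forecast of 1.88 Å for N8-C5 is 0.19 Å longer than the calculated value.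

The remaining bond to be broken starts from a C7-C4 distance of 1.45 Å at the reactant end of the path and stands at a C7-C4 distance of 2.02 Å at the transition state on the saddle point. Along the path C7-C4 and C5-C4 change together. In the motion over the saddle point, C7-C4 makes up 58% of the stretching of the three forming and breaking bonds in the imaginary mode, while C5-C4 makes up 24% of the stretching of the three forming and breaking bonds in the imaginary mode and N8-C5 makes up 18% of the stretching of the three forming and breaking bonds in the imaginary mode.

Bond orders come next, and by bond order is meant the Wiberg bond order in the IAO basis, by charge the IAO charge, at B3LYP-D3(BJ)/def2-SVP. The saddle point shows a bond order of 0.63 for C5-C4 at the transition state, a bond order of 0.33 for C7-C4 and a bond order of 0.60 for N8-C5. The fourth ring bond has a bond order of 1.48 for N8-C7. Counting progress bond by bond, C5-C4 has made 62% of its change in bond order, and C7-C4 has made 69% of its change in bond order. At the nitrogen end, N8-C5 has made 47% of its change in bond order. Comparing the two breaking bonds, at the transition state, C7-C4 is further along than N8-C5. The three forming and breaking bonds have made 59% of their change in bond order on average at the transition state. The blind forecast that the transition state would be central holds: this is a central transition state.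

Charges come as pairs, reactant beside saddle point, and the alkynyl carbon shows -0.07 e on C4 at the reactant end of the path and -0.18 e on C4 at the transition state. The carbon it parts from shows 0.25 e on C7 at the reactant end of the path and 0.38 e on C7 at the transition state. The ring nitrogen shows -0.31 e on N8 at the reactant end of the path and -0.38 e on N8 at the transition state. The acyl carbon shows 0.44 e on C5 at the reactant end of the path and 0.42 e on C5 at the transition state.

Now the energies. What follows is electronic energy at ωB97M-V/def2-TZVP on geometries from B3LYP-D3(BJ)/def2-SVP in the gas phase wherever nothing else is named, with each barrier counted from the minimum at the reactant end of the path. Between the two ends of the step lies a reaction energy of 25.0 kcal/mol in electronic energy between the minima at the two ends of the path at ωB97M-V/def2-TZVP//B3LYP-D3(BJ)/def2-SVP in the gas phase. For the climb to the saddle point, the barrier in electronic energy above the minimum at the reactant end of the path in the gas phase, always with the saddle point and the minima on both sides as optimised at B3LYP-D3(BJ)/def2-SVP, comes to 80.5 kcal/mol at B3LYP-D3(BJ)/def2-SVP, 83.5 kcal/mol at M06-2X/def2-TZVP and 83.1 kcal/mol at ωB97M-V/def2-TZVP. The blind forecast of 52.0 kcal/mol for the barrier in electronic energy above the minimum at the reactant end of the path at ωB97M-V/def2-TZVP//B3LYP-D3(BJ)/def2-SVP in the gas phase lies 31.1 kcal/mol under the calculated value.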